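The forecaster thought first of the carbonyl group as a two-atom unit joining a cyclopentadiene ring. The step as drawn is `C1CC12[CH:4]=[CH:5][CH:2]=[CH:8]2.c1coc(C[CH:1]=[O:7])c1>>c1coc(C[C@@H:1]2[C@H:4]3C4(CC4)[C@H:8]([CH:2]=[CH:5]3)[O:7]2)c1`. The step drawn here, read from left to right, is a hetero-Diels-Alder reaction of a diene with a heterodienophile. Partner A is `[CH:5]1=[CH:4]C2([CH:8]=[CH:2]1)CC2`, which bears C2, C4, C5 and C8, and partner B is `[O:7]=[CH:1]Cc1ccco1`, which bears C1 and O7.

The structures can be read before any energy is asked for. The ring of partner A has five carbons, and one of them is the spiro carbon shared with the three-membered ring. C4 and C8 are the two diene termini, each bonded to that spiro carbon, while C5 and C2 are the inner pair. Partner B offers the carbonyl carbon C1 and its oxygen O7, and C1 carries the methylene that links it to the furan ring. Two bonds form, C4-C1 and C8-O7. In the same step C5-C2 rises to a double bond, C4-C5 and C2-C8 each drop to a single bond, and C1-O7 drops to a single bond. The product is a bridged bicyclic ether whose one-carbon bridge is the spiro carbon of the cyclopropane. The path under discussion is the endo one, and the reacting atoms form a ring of six atoms at the transition state.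

The forecaster reasoned that a carbonyl group would be a poor two-atom unit beside an activated alkene. The forecaster argued that this aldehyde would offer no electron-withdrawing group to lower its accepting orbital. The forecaster assumed that the furan ring would do little electronically behind its methylene. A ring locked in the reactive planar form should pay only a small conformational penalty. The forecaster concluded that these points would push the barrier up without making it prohibitive. Turning to the geometry, the forecaster reasoned that the nucleophilic terminus C4 would attack the electrophilic carbon C1. That carbon-carbon contact should be the tighter of the two at the transition state. The oxygen O7 should stay at a greater remove from C8. The forecaster judged that the two forming bonds, averaged, would place the transition state in the middle of the path.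

Now the energies. What follows is electronic energy with zero-point energy at ωB97M-V/def2-TZVP on geometries from B3LYP-D3(BJ)/def2-SVP in the gas phase, with each barrier counted from the separated molecules, wherever nothing else is named. Reaching the transition state costs each molecule something, and the calculation finds an electronic distortion energy of partner A of 24.2 kcal/mol at B3LYP-D3(BJ)/def2-SVP in the gas phase. Beside it stands an electronic distortion energy of partner B of 18.7 kcal/mol at B3LYP-D3(BJ)/def2-SVP in the gas phase. Against these two costs comes an electronic interaction energy of -26.2 kcal/mol between the two distorted partners at the transition state at B3LYP-D3(BJ)/def2-SVP in the gas phase. The 24.2 kcal/mol of electronic energy to distort partner A, the 18.7 kcal/mol of electronic energy to distort partner B and the electronic interaction energy of -26.2 kcal/mol between them add up to the barrier of 16.7 kcal/mol in electronic energy above the separated molecules at B3LYP-D3(BJ)/def2-SVP in the gas phase. How high is the climb on the energy scale named at the start of this section? The step stands at a barrier of 21.6 kcal/mol above the separated molecules, in electronic energy with zero-point energy at ωB97M-V/def2-TZVP//B3LYP-D3(BJ)/def2-SVP in the gas phase. The blind forecast of 24.0 kcal/mol for the barrier in electronic energy with zero-point energy above the separated molecules at ωB97M-V/def2-TZVP//B3LYP-D3(BJ)/def2-SVP in the gas phase turned out 2.4 kcal/mol too high. Beyond the saddle point comes a -5.8 kcal/mol reaction energy between the separate, relaxed molecules of the two sides, in electronic energy with zero-point energy at ωB97M-V/def2-TZVP//B3LYP-D3(BJ)/def2-SVP in the gas phase.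

What does the saddle point look like? The path runs in one stage. The optimised structure has C4-C1 measuring 1.92 Å at the transition state, and the product has C4-C1 measuring 1.57 Å at the product end of the path. The blind forecast of 2.04 Å for C4-C1 at the transition state turned out 0.12 Å too long, which counts as a hit. The carbon-oxygen contact shows C8-O7 measuring 2.08 Å, and its final value is C8-O7 measuring 1.46 Å at the product end of the path. The blind forecast of 2.38 Å for C8-O7 at the transition state turned out 0.30 Å too long.

How far have the bonds come at that point? The bond orders are of Wiberg's kind, in the IAO basis and the charges are IAO charges, at B3LYP-D3(BJ)/def2-SVP. The two forming bonds appear as C4-C1 with a bond order of 0.54 at the transition state and C8-O7 with a bond order of 0.34. Within the ring of partner A the computed structure has C5-C2 with a bond order of 1.48, C4-C5 with a bond order of 1.29 and C2-C8 with a bond order of 1.39. The old carbonyl bond appears as C1-O7 with a bond order of 1.38. At the atoms of the carbon-oxygen contact, C8 carries -0.16 e on C8 at the reactant end of the path and 0.00 e on C8 at the transition state. Its partner atom carries -0.39 e on O7 at the reactant end of the path and -0.48 e on O7 at the transition state. C4-C1 is further along than C8-O7 at the transition state. In numbers, C4-C1 stands at 57% of its change in bond order at the transition state, and C8-O7 stands at 37% of its change in bond order. On average the two forming bonds stand at 47% of their change in bond order. The blind forecast that the transition state would be central holds: the transition state is central.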